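Look at what sits on the ring in `c1ccc([C:3]2=[CH:9][CH:7]=[CH:1][C@@H:6]2[SiH3:4])cc1>>c1ccc([C:3]2=[CH:6][C@@H:1]([SiH3:4])[CH:7]=[CH:9]2)cc1`: the silyl group, with Si4 as its silicon, stands on C6, and C6 also holds one hydrogen. The phenyl group stands on C3, right next to C6. What is the ring itself? It has five atoms, all carbon. Two double bonds are drawn in the reactant, one between C3 and C9 and one between C7 and C1, with the single bond C7-C9 joining them. C6 is the one ring carbon that carries no double bond, and its two ring neighbours are C3, with the phenyl group, and C1, with a hydrogen.

Where is the silyl group in the product? On C1, the neighbour of C6 that carries no phenyl group. C1 now holds the silyl group and one hydrogen, C6 keeps its hydrogen, and the phenyl group stays on C3. Does the ring open as drawn? No: the same five carbons form it on both sides of the arrow.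

What has to happen at silicon, then? Si4-C6 breaks and Si4-C1 forms. And what happens to the double bonds? You can work that out by going round the ring. C6 has lost its silicon, and C6-C3 rises to a double bond. C3 can carry only one double bond, so C9-C3 drops to a single bond. C1 has taken on the silicon, so C1-C7 drops to a single bond. That leaves C7 and C9 each with a free bond, and C7-C9 rises to a double bond. Count them: two bonds at silicon and four ring bonds change.

How high is the barrier to this shift?

Energies are electronic, at B3LYP-D3(BJ)/def2-SVP; the barrier is counted from the minimum at the reactant end of the path; each number in a solvent rests on single points at the gas-phase geometries and is set against the gas phase; 0.5 kcal/mol or less counts as about the same. For the shift of the silyl group from C6 to C1, the calculation finds a barrier of 14.7 kcal/mol in the gas phase. With the conductor-like model, acetonitrile lowers the barrier by 0.2 kcal/mol; toluene lowers it by 0.1 kcal/mol: both count as about the same as in the gas phase. With SMD, acetonitrile lowers the barrier by 0.2 kcal/mol; toluene lowers it by 0.1 kcal/mol: both count as about the same as in the gas phase. The conductor-like model and SMD lie within 0.5 kcal/mol of each other in the barrier, for each solvent. By charge is meant the IAO charge. The labelled atoms are Si4, the silicon of the silyl group, and the ring carbons C1, C3, C6, C7 and C9: Si4-C6 breaks, Si4-C1 forms, C6-C3 rises to a double bond, C7-C9 rises to a double bond, C1-C7 drops to a single bond and C9-C3 drops to a single bond. At the transition state the labelled atoms bear about as much charge, signs aside, as at the reactant end of the path. Take 100 steps computed alike whose labelled atoms bear about as much charge, signs aside, at the transition state: acetonitrile in the conductor-like model lowers the barrier in 51 of them, leaves it about the same in 33 and raises it in 16; this step is among the 33 with about the same barrier; in SMD acetonitrile leaves this step's barrier about the same.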